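A: Start from the drawings. The amino member is `C[C:1](=[CH2:5])/[C:2](N)=[N:3]/O` and the methyl member is `C[C:1](=[CH2:5])/[C:2](C)=[N:3]/O`. In both, C1 carries a methyl group and the methylene end C5, C2 is joined to C1 and to N3, and N3 carries a hydroxy group.

B: And what happens to that chain?

A: C5-N3 forms, and a ring of four atoms results, as in `C[C:1](=[CH2:5])/[C:2](N)=[N:3]/O>>C[C:1]1=[C:2](N)[N:3](O)[CH2:5]1`. In the drawings C1-C5 drops to a single bond, C2-C1 rises to a double bond, and C2-N3 drops to a single bond.

B: Where does the varied group sit?

A: On C2. That atom takes no new bond, but both bonds it has inside the reacting chain change their order, and it stands next to N3.

B: What would one say from the structures alone?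

A: The forecaster reasoned that the amino lone pair is conjugated with the double bond between C2 and N3 and stabilises the starting material. It reasoned that this delocalisation would be largely given up as the ring closes. The forecaster thought the enamine-type donation left in the product would be a weaker interaction. The methyl group was thought to offer no such stabilisation of the starting material. The forecaster expected the methyl member to have the lower barrier, by a gap it guessed as well.

B: Conventions, please, and then the outcome.

A: For everything that comes now, the level is ωB97M-V/def2-TZVP//B3LYP-D3(BJ)/def2-SVP in the gas phase and the energies are given in electronic energy, unless something else is named; a barrier is counted from the minimum at the reactant end of the path. On the order of the two members, the blind forecast that the methyl member would have the lower barrier holds: the barrier in electronic energy above the minimum at the reactant end of the path at ωB97M-V/def2-TZVP//B3LYP-D3(BJ)/def2-SVP in the gas phase for the amino member, 45.2 kcal/mol, is higher than that for the methyl member, 41.8 kcal/mol.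

B: The size of the separation?

A: In the calculation the barrier in electronic energy above the minimum at the reactant end of the path at ωB97M-V/def2-TZVP//B3LYP-D3(BJ)/def2-SVP in the gas phase of the amino member lies 3.4 kcal/mol above that of the methyl member. The blind forecast of 2.5 kcal/mol for the gap by which the methyl member would lie below the other, both barriers taken in electronic energy above the minimum at the reactant end of the path at ωB97M-V/def2-TZVP//B3LYP-D3(BJ)/def2-SVP in the gas phase, came out 0.9 kcal/mol too small, which counts as a hit.

B: Now the transition states. The new bond is the one I would ask about.

A: The optimised structures say that C5-N3 at the transition state of the methyl member, 1.99 Å, and that bond at the transition state of the amino member, 1.97 Å, are about the same. As for the place on the path, the transition state is central in both members.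

B: Where does each step end?

A: At the product minima, the reaction energy in electronic energy between the minima at the two ends of the path at ωB97M-V/def2-TZVP//B3LYP-D3(BJ)/def2-SVP in the gas phase for the methyl member, 18.5 kcal/mol, is lower than that for the amino member, 24.5 kcal/mol.

B: The varied group stands next to N3. What sits on that atom?

A: A word on definitions: bond orders are Wiberg bond orders in the IAO basis and charges are IAO charges, at B3LYP-D3(BJ)/def2-SVP. With these, the charge on N3 at the transition state of the methyl member, -0.11 e, is more positive than that at the transition state of the amino member, -0.15 e.

B: Does the charge on N3 go along with the barrier here?

A: In this pair the lower barrier in electronic energy above the minimum at the reactant end of the path at ωB97M-V/def2-TZVP//B3LYP-D3(BJ)/def2-SVP in the gas phase goes with the less negative charge on N3 at the transition state.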